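`C/[C:4](C1OCCO1)=[S+:2]\[O-:9].FC(F)(F)[C:1]#[CH:6]`

Let me read the drawing. C4 is bonded to S2, and S2 is bonded to O9. That gives a three-atom chain with a formal plus on sulfur and a formal minus on oxygen. C4 also carries a methyl group and one other group, the one that varies. The partner is a terminal alkyne: C1 bears the trifluoromethyl group and C6 bears a hydrogen. Here is the step for the member with the dioxolane ring: `C/[C:4](C1OCCO1)=[S+:2]\[O-:9].FC(F)(F)[C:1]#[CH:6]>>C[C@@:4]1(C2OCCO2)[S:2][O:9][CH:6]=[C:1]1C(F)(F)F`. I read two new bonds off it. C4-C1 forms. O9-C6 forms. The product ring has five atoms: C4, S2, O9, C6 and C1.

Now the one change. One member has the dioxolane ring on C4: `C/[C:4](=[S+:2]\[O-:9])C1OCCO1`. The other has the cyclopropyl group there: `C/[C:4](=[S+:2]\[O-:9])C1CC1`. Each group sits directly on C4, an atom that gains a bond in this step. The alkyne stays the same.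

What should this group do? The forecaster reasoned that the trifluoromethyl group would make the alkyne a good acceptor. It reasoned that cyclopropyl would push electron density into the dipole and would improve the match with the empty orbital of the alkyne. The forecaster argued that the two oxygens of the dioxolane ring would pull density out of the dipole. It also thought that their lone pairs would stabilize the starting molecule. The forecaster expected the cyclopropyl member to have the lower barrier. It also guessed a size for the gap between the two.

What follows is electronic energy at ωB97M-V/def2-TZVP on geometries from B3LYP-D3(BJ)/def2-SVP in the gas phase wherever nothing else is named, with each barrier counted from the separated molecules. On the direction of the effect: the blind forecast that the cyclopropyl member would have the lower barrier holds: the barrier in electronic energy above the separated molecules at ωB97M-V/def2-TZVP//B3LYP-D3(BJ)/def2-SVP in the gas phase for the 1,3-dioxolan-2-yl member, 19.8 kcal/mol, is higher than that for the cyclopropyl member, 18.2 kcal/mol. The blind forecast of 1.5 kcal/mol for the gap by which the cyclopropyl member would lie below the other, both barriers taken in electronic energy above the separated molecules at ωB97M-V/def2-TZVP//B3LYP-D3(BJ)/def2-SVP in the gas phase, came out 0.1 kcal/mol too small, which counts as a hit.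

Written from one member to the other, the barrier in electronic energy above the separated molecules at ωB97M-V/def2-TZVP//B3LYP-D3(BJ)/def2-SVP in the gas phase of the cyclopropyl member lies 1.6 kcal/mol below that of the 1,3-dioxolan-2-yl member. Another pair of barriers belongs here. The barrier in electronic energy above the separated molecules at B3LYP-D3(BJ)/def2-SVP in the gas phase for the 1,3-dioxolan-2-yl member, 8.7 kcal/mol, is higher than that for the cyclopropyl member, 7.3 kcal/mol.

Next I open each transition state. The bond orders are of Wiberg's kind, in the IAO basis and the charges are IAO charges, at B3LYP-D3(BJ)/def2-SVP. The transition state is early in both members.

The varied group stands on C4. The bond I ask about now is C4-C1. C4-C1 at the transition state of the cyclopropyl member, 2.47 Å, is longer than that bond at the transition state of the 1,3-dioxolan-2-yl member, 2.36 Å. Then I turn to the other end of the alkyne, where O9 meets C6. O9-C6 at the transition state of the cyclopropyl member, 1.96 Å, is shorter than that bond at the transition state of the 1,3-dioxolan-2-yl member, 2.01 Å. For the dioxolane member I can place the two bonds against each other. O9-C6 and C4-C1 are about equally far along at the transition state of the 1,3-dioxolan-2-yl member.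

Now the charges, on the two carbons of the bond at C4. The charge on C4 at the transition state of the cyclopropyl member, -0.07 e, is more positive than that at the transition state of the 1,3-dioxolan-2-yl member, -0.12 e. C1 is the partner in that bond. The charge on C1 at the transition state of the cyclopropyl member, -0.21 e, is more negative than that at the transition state of the 1,3-dioxolan-2-yl member, -0.18 e. At the other end I take O9 and C6 as one item. The two members are about the same in the charge on O9 and the charge on C6, all at the transition state.

Where does the step end? In the ring of five atoms, for each member. I compare the two products with their starting molecules. The reaction energy in electronic energy between the separate, relaxed molecules of the two sides at ωB97M-V/def2-TZVP//B3LYP-D3(BJ)/def2-SVP in the gas phase for the 1,3-dioxolan-2-yl member, -60.2 kcal/mol, is lower than that for the cyclopropyl member, -56.7 kcal/mol.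

Does the barrier go along with the C4-C1 distance at the transition state in this pair?

In this pair the lower barrier in electronic energy above the separated molecules at ωB97M-V/def2-TZVP//B3LYP-D3(BJ)/def2-SVP in the gas phase goes with the longer C4-C1 distance at the transition state.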